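Two bonds at silicon have to change in `C[C:2](=[O:9])/[CH:7]=[CH:4]\[O:1][SiH2:3]c1ccccn1>>C/[C:2]([O:9][SiH2:3]c1ccccn1)=[CH:7]/[CH:4]=[O:1]`. O9-Si3 forms. O1-Si3 breaks. As drawn, from left to right, this step is a 1,5-shift of a silyl group between the two oxygens of a silyl enol ether of a 1,3-dicarbonyl compound. The reactant holds a chain of five atoms, O9, C2, C7, C4 and O1, with a silyl group on O1 at one end and a carbonyl oxygen, O9, at the other. C2 is the ketone carbon: it carries a methyl group, the double bond to O9 and a single bond to C7. C7 and C4 each bear one hydrogen and are joined by a double bond, across which C2 and O1 stand cis as drawn. C4 holds O1 by a single bond. Si3 carries two hydrogens and a pyridine ring, joined through the ring carbon next to the ring nitrogen, and O1 is its fourth neighbour. Along the chain, every bond changes its drawn order. C2-C7 rises to a double bond, C7-C4 drops to a single bond, C4-O1 rises to a double bond and O9-C2 drops to a single bond. The methyl group, the hydrogens on C7 and C4, and the two hydrogens and the pyridine ring on Si3 stay in place as drawn. New in the product are an aldehyde group at C4, which keeps its hydrogen, and a silyl enol ether oxygen on C2, with O9 and C4 cis across the new double bond between C2 and C7. Gas phase, electronic energies, barriers from the reactant at its lowest located minimum; the geometries come from B3LYP-D3(BJ)/def2-SVP. This step's barrier reads 6.4 kcal/mol at B3LYP/def2-SVP and 6.4 kcal/mol at B3LYP-D3(BJ)/def2-SVP, a move by 0.0 kcal/mol. That move has a median of -0.3 kcal/mol in its class (96 steps computed alike) and runs from -0.8 kcal/mol to +0.4 kcal/mol in eight of ten: this step lies inside that span. A small median move, -0.3 kcal/mol: what counts on a next step of this class computed alike is the allowance, 0.7 kcal/mol around the barrier at B3LYP/def2-SVP with the median added: it held in eight of ten or more of these steps. On this step itself 6.4 kcal/mol with the median added gives 6.1 kcal/mol, 0.3 kcal/mol from the 6.4 kcal/mol at B3LYP-D3(BJ)/def2-SVP: within that allowance; with nothing added the two barriers lie 0.0 kcal/mol apart; this step is itself among the 96 steps counted.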